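`C[C:4](C)=[CH:6][CH2:2][O:1][S@:5](=O)c1ccccc1>>C[C:4](C)([CH:6]=[CH2:2])[S:5](=O)(c1ccccc1)=[O:1]`

`C[C:4](C)=[CH:6][CH2:2][O:1][S@:5](=O)C#N>>C[C:4](C)([CH:6]=[CH2:2])[S:5](=O)(C#N)=[O:1]`

The pair shown is made of two reactions of a single class: each time, from left to right as drawn, a [2,3] rearrangement of an allyl sulfinate to an allyl sulfone.

The one change between the two structures is the group on S5: a phenyl ring in the phenyl member, a cyano group in the cyano member. On the left-hand side of each reaction stands an open-chain allyl sulfinate. There S5 is bonded to O1 by a single bond, O1 to the methylene carbon C2, C2 to C6, and C6 is double-bonded to C4, the carbon that bears the two methyl groups. On the right-hand side stands an allyl sulfone, in which S5 is bonded to C4 and carries two oxygens by double bonds, O1 among them. In both members the right-hand side has a new C4-S5 bond, and C2-O1 is gone. C6-C2 rises to a double bond, C4-C6 drops to a single bond, and O1-S5 rises to a double bond. S5 is an atom whose bonds change, so on the left-hand side the phenyl or cyano group sits directly on a reacting atom, next to O1. On the right-hand side the group again sits on S5, next to both C4 and O1.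

Lower means more negative or less positive, and a lower member is named only where the two differ by more than 1.0 kcal/mol; right-hand side less left-hand side, taken between the reactant and the product, each at its lowest located minimum: that is either member's reaction energy; the same structures, those optimised at B3LYP-D3(BJ)/def2-SVP, are used at both levels; the reaction energies compared are electronic ones, for the gas phase.

At B3LYP-D3(BJ)/def2-SVP the phenyl member shows a reaction energy of 0.1 kcal/mol, the cyano member one of 8.6 kcal/mol, so that the phenyl member lies 8.5 kcal/mol lower.

At B3LYP-D3(BJ)/def2-TZVP the reaction energy of the phenyl member is -11.9 kcal/mol and that of the cyano member -3.2 kcal/mol, so that the phenyl member lies 8.7 kcal/mol lower.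

On paper, the cyano member's reaction forwards and the phenyl member's backwards add up to an exchange, whose energy is the cyano member's reaction energy less the phenyl member's.

On going from B3LYP-D3(BJ)/def2-SVP to B3LYP-D3(BJ)/def2-TZVP the reaction energy of the phenyl member shifts by -12.0 kcal/mol, the one of the cyano member by -11.8 kcal/mol; the difference was +8.5 kcal/mol and becomes +8.7 kcal/mol: a change of 0.2 kcal/mol.

The count for this class covers 98 pairs built from 66 reactions: 0.4 kcal/mol is the median size of a difference's change, 14.0 kcal/mol that of a reaction energy's shift; in eight pairs out of ten the change is 0.8 kcal/mol or less; for the 62 pairs that can be ranked at B3LYP-D3(BJ)/def2-SVP, the ranking at B3LYP-D3(BJ)/def2-TZVP is the same in 54, reversed in none and too close to call in 8; the pairs counted for the class include this pair.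

For one more pair from the class, estimate the difference at B3LYP-D3(BJ)/def2-TZVP by the one at B3LYP-D3(BJ)/def2-SVP; eight times out of ten the two lie within 0.8 kcal/mol; in 54 of the 62 ranked pairs the lower member stays the same; single reaction energies are shifted at least twice as much, 14.0 kcal/mol against 0.4 kcal/mol in the median; the accuracy of either level is not what these counts test.

This pair: a change of 0.2 kcal/mol in the difference, within the 0.8 kcal/mol that covers eight pairs in ten; and the phenyl member keeps the lower reaction energy from B3LYP-D3(BJ)/def2-SVP to B3LYP-D3(BJ)/def2-TZVP.

How often such an estimate holds was counted on some computed cases of the class; for further cases it may hold less often.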